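The groups at the reacting atoms can be read directly from the drawn reaction, `COC(=O)[CH:6]=[N+:5]=[N-:1].C[C:3](C)=[N:9]CC#N>>COC(=O)[C@H:6]1[N:5]=[N:1][N:9](CC#N)[C:3]1(C)C`. The diazo compound `COC(=O)[CH:6]=[N+:5]=[N-:1]` is methyl diazoacetate. Its carbon C6 carries one hydrogen and a methyl ester group, whose carbonyl carbon is bonded directly to C6, and C6 is joined by a double bond to N5. The chain then runs on to N1, the terminal nitrogen; as drawn, N5 bears the formal positive charge and N1 the formal negative charge. The imine `C[C:3](C)=[N:9]CC#N` offers a different set of neighbours. Its carbon C3 carries two methyl groups and no hydrogen, and a double bond joins it to N9. On N9 sits a cyanomethyl group: a methylene carbon is bonded to N9, and the cyano group stands on that methylene carbon, one atom away from the reacting nitrogen.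

As drawn, from left to right, this step is a 1,3-dipolar cycloaddition of a diazo compound to an imine.

Between the labelled atoms, the change runs as follows. Two bonds form: C6-C3 joins the diazo carbon to the imine carbon, and N1-N9 joins the terminal nitrogen to the imine nitrogen. C6-N5 drops to a single bond, and C3-N9 drops to a single bond. N5-N1 is drawn as a double bond on both sides of the arrow. No bond is drawn as breaking, and every atom of both reactants stays in the one product, `COC(=O)[C@H:6]1[N:5]=[N:1][N:9](CC#N)[C:3]1(C)C`. That product has a ring of five atoms, running C6, N5, N1, N9, C3 and back to C6, and it bears no formal charge. The substituents stay where they were: C6 keeps its hydrogen and its ester group and is drawn as the one stereocentre, C3 keeps its two methyl groups, and N9 keeps its cyanomethyl group. C6-C3 links the ester-bearing carbon to the carbon with the two methyl groups, and N1-N9 links the two nitrogen ends.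

The drawn structures end there. The calculation adds a saddle point for this step, at which the reacting atoms form a ring of five atoms and the ester carbonyl group lies s-trans to the reacting C6-N5 double bond, and a path followed from that saddle point down to both ends. How far have C6-C3 and N1-N9 come at the saddle point, and where does that place this step among the others of its class?

Energies are electronic, at B3LYP-D3(BJ)/def2-SVP in the gas phase, counted from the complex of the two partners; how far a bond has come means the share made of its change in Wiberg bond order between the path's two ends. This step's barrier is 29.7 kcal/mol and its reaction energy -4.4 kcal/mol. The saddle point in numbers: C6-C3 2.08 Å (bond order 0.46) and N1-N9 2.08 Å (bond order 0.38).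

The 53 steps of its class, computed alike, have a median of 37% for how far the two forming bonds have come at the saddle point, and eight of ten lie between 33% and 41%; here it is 41% on the mean: this step lies at the upper edge of that span, within a point of its end. These steps split at their median reaction energy, -14.6 kcal/mol: the more downhill half has its saddle points at a median of 34%, the other half at 40%: in this class the bonds have come less far at the saddle points of the more downhill steps; this step is of the less downhill half. Beside two other classes computed alike, from the most downhill on, each with its median reaction energy and the median of how far the bonds have come at its saddle points: 33 steps of the kind a transfer of two hydrogens from a dihydroarene to an alkene, drawn as one step: -39.0 kcal/mol, 40%; this step's own class, 53 steps: -14.6 kcal/mol, 37%; 208 steps of the kind an ester pyrolysis (syn elimination of an acid from a carboxylic or carbonic ester): +8.8 kcal/mol, 53%. Over the steps of this step's class the bond in C6-C3's place is the further along at the saddle point in 60 of every 100, the one in N1-N9's place in 0; in 40 the two are level or no call can be made; in this step C6-C3 is the further along. Within 4 points of the median of this step's class: there lie eight of ten or more of its steps, and so much a next step of the class has to allow for; less far the more downhill that next step is.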